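What sits at the reacting atoms? In `[CH2:6]=[NH+:7][CH2-:3].CCC/[CH:5]=[CH:1]/C>>CCC[C@H:5]1[CH2:3][NH:7][CH2:6][C@@H:1]1C`, C1 bears a methyl group and C5 a propyl group, while C3 and C6 bear nothing but hydrogen and flank N7, which carries a hydrogen of its own.

Which bonds must change? Two bonds form, C6-C1 and C3-C5. C1-C5 drops to a single bond, and C6-N7 drops to a single bond. The product is a five-membered ring holding N7, C3, C5, C1 and C6.

As drawn, from left to right, this step is a 1,3-dipolar cycloaddition of an azomethine ylide to an alkene.

How high should the climb be, and how far down should the step go? The forecaster judged the ylide highly reactive and unstabilized, with no electron-withdrawing group to temper it. It expected the dipole to need little distortion on the way to the transition state. The forecaster reasoned that the alkyl groups on C1 and C5 would push the barrier up somewhat. For the far end of the path, it reasoned that the step would trade a weak pi system on the ylide and the alkene pi bond for two strong carbon-carbon sigma bonds in the new ring, and that the two alkyl groups would trim the gain slightly.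

What does the saddle point cost? The setting, unless another is named: electronic energy, ωB97M-V/def2-TZVP//B3LYP-D3(BJ)/def2-SVP, the gas phase, with a barrier measured from the separated molecules. The calculation gives a barrier of 2.4 kcal/mol above the separated molecules, in electronic energy at ωB97M-V/def2-TZVP//B3LYP-D3(BJ)/def2-SVP in the gas phase. The blind forecast of 8.5 kcal/mol for the barrier in electronic energy above the separated molecules at ωB97M-V/def2-TZVP//B3LYP-D3(BJ)/def2-SVP in the gas phase proved 6.1 kcal/mol too high.

Does that figure stay put from one kind of energy to the next? Zero-point energy comes in first, with a barrier of 4.3 kcal/mol above the separated molecules, in electronic energy with zero-point energy at ωB97M-V/def2-TZVP//B3LYP-D3(BJ)/def2-SVP in the gas phase. Enthalpy comes next, with a barrier of 3.4 kcal/mol above the separated molecules, in enthalpy at ωB97M-V/def2-TZVP//B3LYP-D3(BJ)/def2-SVP in the gas phase. The step to free energy brings a barrier of 16.1 kcal/mol above the separated molecules, in free energy (harmonic, 1 atm) at ωB97M-V/def2-TZVP//B3LYP-D3(BJ)/def2-SVP in the gas phase.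

The treatment of low modes after Grimme places the entropy of each vibration between that of a harmonic oscillator and that of a free rotor, closer to the rotor the softer the vibration, and it keeps zero-point energy and enthalpy harmonic. With that treatment the saddle point stands at a barrier of 16.4 kcal/mol above the separated molecules, in free energy (low modes after Grimme, 1 atm) at ωB97M-V/def2-TZVP//B3LYP-D3(BJ)/def2-SVP in the gas phase.

What does the standard state do? The change of standard state yields a barrier of 14.2 kcal/mol above the separated molecules, in free energy (harmonic, 1 M) at ωB97M-V/def2-TZVP//B3LYP-D3(BJ)/def2-SVP in the gas phase. Its counterpart with the Grimme treatment is a barrier of 14.5 kcal/mol above the separated molecules, in free energy (low modes after Grimme, 1 M) at ωB97M-V/def2-TZVP//B3LYP-D3(BJ)/def2-SVP in the gas phase.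

Where does the step lead? The path ends with a reaction energy of -68.0 kcal/mol between the minima at the two ends of the path, in electronic energy at ωB97M-V/def2-TZVP//B3LYP-D3(BJ)/def2-SVP in the gas phase. The same two minima show a reaction energy of -60.0 kcal/mol between the minima at the two ends of the path, in electronic energy at B3LYP-D3(BJ)/def2-SVP in the gas phase. The separate molecules come to a reaction energy of -71.5 kcal/mol between the separate, relaxed molecules of the two sides, in electronic energy at ωB97M-V/def2-TZVP//B3LYP-D3(BJ)/def2-SVP in the gas phase. As for the end point, the blind forecast of -60.0 kcal/mol for the reaction energy in electronic energy between the separate, relaxed molecules of the two sides at ωB97M-V/def2-TZVP//B3LYP-D3(BJ)/def2-SVP in the gas phase proved 11.5 kcal/mol too high.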